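`COC(=O)[N:3]=[N+:4]=[N-:8].COC[C:6](C)=[CH2:1]`

At the saddle point the reacting atoms N3, N4, N8, C6 and C1 form a ring of five atoms, and the step that ring belongs to is `COC(=O)[N:3]=[N+:4]=[N-:8].COC[C:6](C)=[CH2:1]>>COC[C@:6]1(C)[N:8]=[N:4][N:3](C(=O)OC)[CH2:1]1`. As drawn, from left to right, this step is a 1,3-dipolar cycloaddition of an azide to an alkene.

Reading the structures: in the azide, N3 carries the methoxycarbonyl group and N8 is the terminal nitrogen. In the alkene, C1 is the methylene end, and C6 carries the methyl group and the methoxymethyl group. Two bonds form, N3-C1 and N8-C6, so the nitrogen with the methoxycarbonyl group ends up on the methylene carbon and the product holds a five-membered ring. C1-C6 drops to a single bond, and N3-N4 drops to a single bond.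

The saddle point and the minima on both sides were optimised at B3LYP-D3(BJ)/def2-SVP; every other level in these notes is a single point on those structures. Open questions for later me: how high is the barrier to closing this ring, what energy separates the two sides, and how far do those two numbers differ from level to level?

Convention for these notes: unless something else is named, an energy here is an electronic energy at B3LYP-D3(BJ)/def2-SVP in the gas phase and a barrier is counted from the separated molecules. The calculation gives a 14.8 kcal/mol barrier in electronic energy above the separated molecules at B3LYP-D3(BJ)/def2-SVP in the gas phase. Beside it stands a -31.3 kcal/mol reaction energy in electronic energy between the separate, relaxed molecules of the two sides at B3LYP-D3(BJ)/def2-SVP in the gas phase.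

Now the other levels, name by name. What does B3LYP-D3(BJ)/6-31G(d) give, with the name kept and the basis set changed? This single point yields a 13.5 kcal/mol barrier in electronic energy above the separated molecules at B3LYP-D3(BJ)/6-31G(d)//B3LYP-D3(BJ)/def2-SVP in the gas phase. With it comes a -32.5 kcal/mol reaction energy in electronic energy between the separate, relaxed molecules of the two sides at B3LYP-D3(BJ)/6-31G(d)//B3LYP-D3(BJ)/def2-SVP in the gas phase. With B3LYP-D3(BJ)/def2-SVP as the reference, B3LYP-D3(BJ)/6-31G(d)//B3LYP-D3(BJ)/def2-SVP gives a barrier, counted from the separated molecules, that is 1.3 kcal/mol lower, in electronic energy in the gas phase.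

What does PBE0-D3(BJ)/def2-SVP give on the basis set of the geometry's own level? Here the computed value is a 15.2 kcal/mol barrier in electronic energy above the separated molecules at PBE0-D3(BJ)/def2-SVP//B3LYP-D3(BJ)/def2-SVP in the gas phase. Its partner is a -38.9 kcal/mol reaction energy in electronic energy between the separate, relaxed molecules of the two sides at PBE0-D3(BJ)/def2-SVP//B3LYP-D3(BJ)/def2-SVP in the gas phase. With B3LYP-D3(BJ)/def2-SVP as the reference, PBE0-D3(BJ)/def2-SVP//B3LYP-D3(BJ)/def2-SVP moves the barrier, counted from the separated molecules, by no more than 0.4 kcal/mol, in electronic energy in the gas phase: the two values count as about the same.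

And with that name kept and the basis set changed, as in PBE0-D3(BJ)/def2-TZVP? This single point comes to an 18.6 kcal/mol barrier in electronic energy above the separated molecules at PBE0-D3(BJ)/def2-TZVP//B3LYP-D3(BJ)/def2-SVP in the gas phase. Next to it sits a -33.2 kcal/mol reaction energy in electronic energy between the separate, relaxed molecules of the two sides at PBE0-D3(BJ)/def2-TZVP//B3LYP-D3(BJ)/def2-SVP in the gas phase. With B3LYP-D3(BJ)/def2-SVP as the reference, PBE0-D3(BJ)/def2-TZVP//B3LYP-D3(BJ)/def2-SVP gives a barrier, counted from the separated molecules, that is 3.8 kcal/mol higher, in electronic energy in the gas phase.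

What comes of the basis set from the first single point under another name, M06-2X/6-31G(d)? The structures then give a 19.5 kcal/mol barrier in electronic energy above the separated molecules at M06-2X/6-31G(d)//B3LYP-D3(BJ)/def2-SVP in the gas phase. Paired with it is a -37.9 kcal/mol reaction energy in electronic energy between the separate, relaxed molecules of the two sides at M06-2X/6-31G(d)//B3LYP-D3(BJ)/def2-SVP in the gas phase. With B3LYP-D3(BJ)/def2-SVP as the reference, M06-2X/6-31G(d)//B3LYP-D3(BJ)/def2-SVP gives a barrier, counted from the separated molecules, that is 4.7 kcal/mol higher, in electronic energy in the gas phase.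

Last name, last basis set: what does ωB97X-D/6-311+G(d,p) give? This single point yields a 20.9 kcal/mol barrier in electronic energy above the separated molecules at ωB97X-D/6-311+G(d,p)//B3LYP-D3(BJ)/def2-SVP in the gas phase. For the two sides there is a -34.0 kcal/mol reaction energy in electronic energy between the separate, relaxed molecules of the two sides at ωB97X-D/6-311+G(d,p)//B3LYP-D3(BJ)/def2-SVP in the gas phase. With B3LYP-D3(BJ)/def2-SVP as the reference, ωB97X-D/6-311+G(d,p)//B3LYP-D3(BJ)/def2-SVP gives a barrier, counted from the separated molecules, that is 6.1 kcal/mol higher, in electronic energy in the gas phase.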